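Which bonds change in `COC(OC)[n:2]1[n:5][n:9][c:8](-c2ccccc2)[n:6]1>>COC(OC)[N-:2][N+:6]#[C:8]c1ccccc1.[N:5]#[N:9]`, and how far does the barrier of this step depend on the kind of calculation?

The ring carbon C8 carries a phenyl group, and the ring nitrogen N2 carries a dimethoxymethyl group, a carbon with one hydrogen and two methoxy groups. The other three ring atoms, N5, N6 and N9, carry no group at all. The step drawn here, read from left to right, is a loss of dinitrogen from a 2,5-disubstituted tetrazole to a nitrile imine.

The reactant `COC(OC)[n:2]1[n:5][n:9][c:8](-c2ccccc2)[n:6]1` is neutral, with no formal charge on any atom. Its ring has five members, four nitrogens and one carbon, joined in the sequence N2, N5, N9, C8, N6 and back to N2. Two ring bonds break, C8-N9 and N2-N5. These two breaks lie on either side of the pair N5 and N9, so that pair leaves the ring as a unit and no atom outside it goes along. In `[N:5]#[N:9]` the N5-N9 bond is drawn as a triple bond, and these two atoms have no other partner. No bond forms between atoms that were apart in the reactant, and no hydrogen moves. What is new in `COC([N-:2][N+:6]#[C:8]c1ccccc1)OC` is an open chain in place of the five-membered ring: the C8-N6 bond is drawn as a triple bond, N6 bears a formal positive charge, and N2 bears a formal negative charge. The phenyl group on C8 and the dimethoxymethyl group on N2 are drawn unchanged.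

Both barriers are electronic energies in the gas phase, counted from the reactant at its lowest located minimum, on geometries from B3LYP-D3(BJ)/def2-SVP. -0.3 kcal/mol: by so much this step's barrier moves from B3LYP/def2-SVP, 40.5 kcal/mol, to B3LYP-D3(BJ)/def2-SVP, 40.2 kcal/mol. Over 171 steps of the class, computed alike, that change has a median of -0.1 kcal/mol; its middle eight tenths run from -0.6 kcal/mol to +0.2 kcal/mol: this step lies inside that span. Between B3LYP/def2-SVP and B3LYP-D3(BJ)/def2-SVP the class's median move is small, -0.1 kcal/mol: on a next step of this class computed alike it is the allowance that counts: 0.5 kcal/mol around the barrier at B3LYP/def2-SVP with the median added, as in eight of ten or more of these steps. For this step the sum is 40.4 kcal/mol and the barrier at B3LYP-D3(BJ)/def2-SVP 40.2 kcal/mol: 0.2 kcal/mol apart, within the allowance; without the median added the miss is 0.3 kcal/mol; this step is one of the 171 steps counted.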